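Start with the groups on the reacting atoms in `CC(C)[C:6]#[N+:7][O-:9].C/[CH:8]=[CH:1]/C>>CC(C)[C:6]1=[N:7][O:9][C@H:1](C)[C@H:8]1C`. C6 bears an isopropyl group, its one substituent besides N7. C1 and C8 each bear one methyl group and one hydrogen, and the alkene is drawn as its trans isomer. As drawn, from left to right, this step is a 1,3-dipolar cycloaddition of a nitrile oxide to an alkene.

What is the molecule on the left? `CC(C)[C:6]#[N+:7][O-:9]` holds a chain of three atoms, C6, N7 and O9. C6 is triply bonded to N7, N7 is singly bonded to O9, N7 carries a formal positive charge, and O9 carries a formal negative charge. And its partner? `C/[CH:8]=[CH:1]/C` is an alkene of four carbons, with C8 and C1 as its two double-bonded carbons.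

Which atoms meet? The two ends of the chain, C6 and O9, bond to the two alkene carbons. Two bonds form: C6-C8, a new carbon-carbon bond, and O9-C1, a new carbon-oxygen bond. What becomes of the multiple bonds? C8-C1 drops to a single bond, and C6-N7, drawn triple in the reactant, is drawn double in the product.

What do you get? The product `CC(C)[C:6]1=[N:7][O:9][C@H:1](C)[C@H:8]1C` has a new five-membered ring of C6, N7, O9, C1 and C8, and it carries no formal charges. C1 now bears O9, C8 now bears C6, each still has its methyl group and hydrogen, and both are stereocentres with their configurations as drawn.

Electronic energies in the gas phase, barriers from the separated molecules; both levels on geometries from B3LYP-D3(BJ)/def2-SVP. This step's barrier is 10.0 kcal/mol at B3LYP-D3(BJ)/def2-SVP and 12.7 kcal/mol at B3LYP-D3(BJ)/def2-TZVP: it moves by +2.7 kcal/mol. That move has a median of +2.9 kcal/mol in its class (1,453 steps computed alike) and runs from +2.1 kcal/mol to +4.0 kcal/mol in eight of ten: this step lies inside that span. For a next step of this class computed alike: add the class's median to the barrier at B3LYP-D3(BJ)/def2-SVP and allow for 1.1 kcal/mol: so near the sum came to the barrier at B3LYP-D3(BJ)/def2-TZVP in eight of ten or more of these steps. Tried on this step: 12.9 kcal/mol expected, 12.7 kcal/mol found at B3LYP-D3(BJ)/def2-TZVP: off by 0.2 kcal/mol, inside the allowance.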